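Which groups stand on the atoms that react? In `[CH2:1]=[CH:4]/[CH:9]=[CH:2]/c1ccco1`, C2 carries a furan ring and sits at one end of a chain of four carbons, C2, C9, C4 and C1, with C1 at the other end as a plain methylene. In `CO/[CH:7]=[CH:5]/C#N`, the double bond joins C7, which carries a methoxy group, to C5, which carries a cyano group.

Which atoms meet? The labelled step reads `c1coc(/[CH:2]=[CH:9]/[CH:4]=[CH2:1])c1.CO/[CH:7]=[CH:5]/C#N>>CO[C@H:7]1[CH2:1][CH:4]=[CH:9][C@@H:2](c2ccco2)[C@@H:5]1C#N`. C1-C7 and C2-C5 are the two new bonds, so the methylene end meets the methoxy carbon, and the carbon with the furan ring meets the carbon with the cyano group. A ring of six carbons closes through C1, C4, C9, C2, C5 and C7. C1-C4, C9-C2 and C7-C5 each drop to a single bond, and C4-C9 rises to a double bond. The step drawn here, read from left to right, is a Diels-Alder reaction. The transition state holds the reacting atoms in a ring of six, and it is exo, with the cyano group as the reference group.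

How high is the saddle point on the way to that ring? One saddle point can carry several numbers, so the convention comes ahead of the value. Unless the sentence names something else, read every energy as electronic energy at ωB97M-V/def2-TZVP on geometries from B3LYP-D3(BJ)/def2-SVP in the gas phase and every barrier as measured from the separated molecules. For this step the calculation gives a barrier that comes to 24.3 kcal/mol above the separated molecules, in electronic energy at ωB97M-V/def2-TZVP//B3LYP-D3(BJ)/def2-SVP in the gas phase.

What does the same saddle point carry at other levels, with the structures left untouched? Keeping the structures of the saddle point and of the minima on both sides as B3LYP-D3(BJ)/def2-SVP gave them, the barrier in electronic energy above the separated molecules in the gas phase is 17.3 kcal/mol at B3LYP-D3(BJ)/def2-SVP, 16.3 kcal/mol at B3LYP-D3(BJ)/6-31G(d), 21.2 kcal/mol at M06-2X/6-311+G(d,p), 17.8 kcal/mol at PBE0-D3(BJ)/def2-TZVP and 24.3 kcal/mol at ωB97M-V/def2-TZVP.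

How far do two of these values stand from the value at the level that built the geometries? In electronic energy in the gas phase, the change from B3LYP-D3(BJ)/def2-SVP to M06-2X/6-311+G(d,p)//B3LYP-D3(BJ)/def2-SVP raises the barrier, counted from the separated molecules, by 3.9 kcal/mol. Beside that, in electronic energy in the gas phase, the change from B3LYP-D3(BJ)/def2-SVP to PBE0-D3(BJ)/def2-TZVP//B3LYP-D3(BJ)/def2-SVP moves the barrier, counted from the separated molecules, by 0.5 kcal/mol: the two values count as about the same.

Where does the step lead once the ring has closed? The step ends with a reaction energy of -18.4 kcal/mol between the minima at the two ends of the path, in electronic energy at B3LYP-D3(BJ)/def2-SVP in the gas phase. The same two minima show a reaction energy of -26.6 kcal/mol between the minima at the two ends of the path, in electronic energy at ωB97M-V/def2-TZVP//B3LYP-D3(BJ)/def2-SVP in the gas phase.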